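Start at the reactant end of the path, before any bond has started to change. Two molecules stand there: `C[N-:8][N+:1]#[C:6]C(F)(F)F` and `C[C:3](C)=[CH2:2]`. The other end of the path is `C[N:8]1[N:1]=[C:6](C(F)(F)F)[C:3](C)(C)[CH2:2]1`. The step drawn here, read from left to right, is a 1,3-dipolar cycloaddition of a nitrile imine to an alkene.

Read the nitrile imine atom by atom. A methyl group sits on N8, which carries the formal negative charge. N8 is joined to N1, which carries the formal positive charge. N1 is joined by a triple bond to C6, and C6 bears a trifluoromethyl group. The reacting chain of this molecule therefore runs N8, N1, C6, with a group on each end: methyl on the nitrogen end, trifluoromethyl on the carbon end.

Now the alkene. Its double bond joins C3 and C2. C3 bears two methyl groups. C2 is a methylene end, with two hydrogens on it.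

Next, match the ends against the product. There C6 is bonded to C3, and N8 is bonded to C2, so two new bonds appear: C6-C3 forms and N8-C2 forms. The first of these joins the carbon bearing the trifluoromethyl group to the carbon bearing two methyl groups. The second joins the nitrogen bearing a methyl group to the methylene end.

The drawn structures also show what gives way. C6-N1 drops to a double bond, and C3-C2 drops to a single bond. N8-N1 is drawn as a single bond on both sides of the arrow. The two formal charges of the nitrile imine are gone in the product as drawn.

A five-membered ring closes in the product, running N8, N1, C6, C3, C2 and back to N8. The one double bond left in that ring joins N1 and C6. The three fluorines, the methyl group on N8 and the two methyl groups on C3 stay where they were drawn, on the same atoms at both ends of the step. At the saddle point the reacting atoms form a ring of five atoms: N8, N1, C6, C3 and C2.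

Counted from the complex of the two partners, the energies are electronic, at B3LYP-D3(BJ)/def2-SVP in the gas phase; how far a bond has come is measured by the share made of its change in Wiberg bond order from end to end of the path. 10.5 kcal/mol is the barrier, -62.5 kcal/mol the reaction energy. At the saddle point C6-C3 measures 2.36 Å (bond order 0.23) and N8-C2 measures 2.42 Å (bond order 0.21). At the saddle point the two forming bonds have come 23% of their way on the mean; its class, 273 steps computed alike, has a median of 23%, with eight of ten from 19% to 26%: this step lies inside that span. These steps split at their median reaction energy, -56.0 kcal/mol: the more downhill half has its saddle points at a median of 22%, the other half at 25%: in this class the bonds have come less far at the saddle points of the more downhill steps; this step is of the more downhill half. Taken class by class, 87 classes computed alike: the classes' saddle points lie at a median of 27% in the third with the most downhill median reaction energies (-107.9 kcal/mol to -31.5 kcal/mol), 39% in the middle third, 51% in the third at the uphill end (-9.5 kcal/mol to +39.7 kcal/mol); this step's class, at -56.0 kcal/mol, belongs to the first third; for related steps textbooks know this direction, the more downhill the earlier the saddle point, as the Hammond postulate. A next step of this step's class has 4 points to allow for around the class's median: eight of ten or more of its steps keep within that; less far the more downhill that next step is.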